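The forecaster thought first of a four-membered ring that would come apart into two fragments. The ring of `N[N:8]1[C:2](=O)[O:9][CH:6]1O` is made of N8, C2, O9 and C6. N8 carries an amino group, C2 carries the carbonyl oxygen, and C6 carries a hydroxyl group and a hydrogen. To reach `[O:9]=[CH:6]O` and `N[N:8]=[C:2]=O`, C6-N8 breaks and C2-O9 breaks. In the drawn structures C6-O9 rises to a double bond and N8-C2 rises to a double bond. All four reacting atoms are ring atoms, so the transition state is itself a ring of four atoms.

On the height of the barrier, the forecaster reasoned that relief of the ring and two new pi systems would push the step forward. It reasoned also that the starting carbamate would be stabilised and that two ordinary sigma bonds would have to be given up. The forecaster judged that a ring of this size would lack a pathway with good orbital overlap, and it expected a barrier of the kind met in thermal fragmentations of small heterocycles.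

On the geometry, the forecaster pictured a lone pair on O9 pushing toward C6 while C6-N8 stretched. It reasoned that the lone pair developing on N8 would then push into C2 and expel O9. The forecaster expected C6-N8 to be the more stretched of the two bonds at the saddle point, and it expected C2-O9 to be loosened yet still some way from broken. The forecaster argued that the ring would open progressively and that the pi bonds would be only partly made at the energy maximum, so it guessed a central transition state.

The calculation starts from C6-N8 at 1.47 Å at the reactant end of the path and C2-O9 at 1.39 Å. At the saddle point it gives lengths of 2.07 Å for C6-N8 and 1.81 Å for C2-O9 at the transition state, with a single imaginary frequency of 470i cm-1. On the course of the path, along the path the bonds change in one stage. How far the bonds have changed is told by bond orders; the bond orders are of Wiberg's kind, in the IAO basis and the charges are IAO charges, at B3LYP-D3(BJ)/def2-SVP. For the two bonds that are given up, C6-N8 has covered 69% of the way to its product bond order at the transition state, and C2-O9 has covered 60% of the way to its product bond order. The calculation also gives a bond order of 1.35 for C6-O9 and a bond order of 1.49 for N8-C2. The charge on the nitrogen is given as -0.19 e on N8 at the reactant end of the path and -0.34 e on N8 at the transition state.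

The energies need a convention: barriers are counted from the minimum at the reactant end of the path; unless something else is named they are given in electronic energy, in the gas phase, at ωB97M-V/def2-TZVP//B3LYP-D3(BJ)/def2-SVP. The calculation gives a 31.8 kcal/mol barrier in electronic energy above the minimum at the reactant end of the path at ωB97M-V/def2-TZVP//B3LYP-D3(BJ)/def2-SVP in the gas phase. Across the whole step it gives a reaction energy of 5.2 kcal/mol in electronic energy between the minima at the two ends of the path at ωB97M-V/def2-TZVP//B3LYP-D3(BJ)/def2-SVP in the gas phase.

The verdicts follow guess by guess. On the energy, the blind forecast of 33.0 kcal/mol for the barrier in electronic energy above the minimum at the reactant end of the path at ωB97M-V/def2-TZVP//B3LYP-D3(BJ)/def2-SVP in the gas phase came out 1.2 kcal/mol too high, which counts as a hit. On the bond to nitrogen, the blind forecast of 2.15 Å for C6-N8 at the transition state came out 0.08 Å too long, which counts as a hit. On the bond to the ring oxygen, the forecast of 1.85 Å for C2-O9 came out 0.04 Å too long, which counts as a hit. On the place of the saddle point along the path, the blind forecast that the transition state would be central does not hold: this is a late transition state.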